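What stands at the reacting atoms before anything happens? The reaction as drawn is `CCOc1ccc[n:8]c1.C/C=C/[CH2:9][Cl:1]>>C/C=C/[CH2:9][n+:8]1cccc(OCC)c1.[Cl-:1]`. N8 is the ring nitrogen, and a single ring carbon lies between it and the carbon that carries the ethoxy group. C9 is a methylene carbon with Cl1 on one side and a carbon of the trans double bond on the other, and the far end of that double bond carries a methyl group. Both molecules on the left are neutral. On the right stand a ring cation with its positive charge on N8 and a chloride anion. So N8-C9 forms and C9-Cl1 breaks. As drawn, from left to right, this step is a Menshutkin-type alkylation of an azine at nitrogen by an alkyl halide.

What can be said from these structures alone, before any energy is known? The forecaster reasoned that the ethoxy group could not reach the nitrogen directly from its ring position. Its inductive pull should work against its donation into the ring. The forecaster expected N8 to be only a little keener to attack than the nitrogen of the bare ring. The double bond next to C9 should help the transition state through conjugation. The forecaster thought the trans propenyl group would add little hindrance at C9. Chloride should be an adequate leaving group in the polar medium. The forecaster concluded that the barrier would lie somewhat under that of a plain primary alkyl chloride with the bare ring.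

And the far end of the step? The forecaster judged the exchange of a carbon-chlorine bond for a nitrogen-carbon bond to be roughly even in bond terms. It reasoned that the medium would pay part of the price of making two ions. It expected the products to end below the reactants.

Before any energy can be quoted, a sceptic has to ask what kind of energy it is and from where it is counted. Energies are given in electronic energy at ωB97M-V/def2-TZVP//B3LYP-D3(BJ)/ma-def2-SVP (with p functions on hydrogen) in a conductor-like polarizable continuum model of acetonitrile, unless something else is named, and a barrier is counted from the separated molecules; the geometries were optimised in that medium too.

How high, then, is the saddle point on that count? The calculation arrives at a barrier in electronic energy above the separated molecules at ωB97M-V/def2-TZVP//B3LYP-D3(BJ)/ma-def2-SVP (with p functions on hydrogen) in a conductor-like polarizable continuum model of acetonitrile that comes to 16.2 kcal/mol. As to this climb, the blind forecast of 22.0 kcal/mol for the barrier in electronic energy above the separated molecules at ωB97M-V/def2-TZVP//B3LYP-D3(BJ)/ma-def2-SVP (with p functions on hydrogen) in a conductor-like polarizable continuum model of acetonitrile was 5.8 kcal/mol too high.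

Does the number depend on where the count begins? The two partners also meet in a complex at the reactant end of the path, a minimum of its own. Here the saddle point carries a barrier in electronic energy above the complex of the two partners at ωB97M-V/def2-TZVP//B3LYP-D3(BJ)/ma-def2-SVP (with p functions on hydrogen) in a conductor-like polarizable continuum model of acetonitrile that comes to 18.4 kcal/mol. How far apart do the two zeros lie on the level of the geometries? Counted from the complex of the two partners the barrier in electronic energy at B3LYP-D3(BJ)/ma-def2-SVP (with p functions on hydrogen) in a conductor-like polarizable continuum model of acetonitrile is 3.2 kcal/mol higher than counted from the separated molecules. One caution: in a basis of this size each partner borrows the other's basis functions once the two are close, which lowers the complex and the transition state by a few kcal/mol against the separated molecules (basis-set superposition).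

One more thing has to be asked of any such figure. What happens if the structures stay fixed and only the method behind the energies is exchanged? The barrier in electronic energy above the separated molecules in a conductor-like polarizable continuum model of acetonitrile, always with the saddle point and the minima on both sides as optimised at B3LYP-D3(BJ)/ma-def2-SVP (with p functions on hydrogen), comes to 6.4 kcal/mol at B3LYP-D3(BJ)/ma-def2-SVP (with p functions on hydrogen), 17.8 kcal/mol at M06-2X/def2-TZVP, 14.0 kcal/mol at PBE0-D3(BJ)/def2-TZVP, 15.5 kcal/mol at ωB97X-D/def2-TZVP and 16.2 kcal/mol at ωB97M-V/def2-TZVP.

Where does the step lead once the saddle point is passed? The calculation reports a reaction energy in electronic energy between the separate, relaxed molecules of the two sides at ωB97M-V/def2-TZVP//B3LYP-D3(BJ)/ma-def2-SVP (with p functions on hydrogen) in a conductor-like polarizable continuum model of acetonitrile that comes to -10.9 kcal/mol. The blind forecast of -6.0 kcal/mol for the reaction energy in electronic energy between the separate, relaxed molecules of the two sides at ωB97M-V/def2-TZVP//B3LYP-D3(BJ)/ma-def2-SVP (with p functions on hydrogen) in a conductor-like polarizable continuum model of acetonitrile was 4.9 kcal/mol too high. The path itself shows a reaction energy in electronic energy between the minima at the two ends of the path at ωB97M-V/def2-TZVP//B3LYP-D3(BJ)/ma-def2-SVP (with p functions on hydrogen) in a conductor-like polarizable continuum model of acetonitrile that comes to -15.0 kcal/mol. The same path carries a reaction energy in electronic energy between the minima at the two ends of the path at B3LYP-D3(BJ)/ma-def2-SVP (with p functions on hydrogen) in a conductor-like polarizable continuum model of acetonitrile that comes to -22.3 kcal/mol.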